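`FC(F)(F)[C:4]#[N+:6][O-:2].O=S(=O)(c1ccc(Cl)cc1)[C:5]#[N:9]`

Student: What actually happens to the atoms when these two molecules join into a ring?

Tutor: Start with the ring of atoms in which the bonds change. It has five members: C4, N6 and O2 from one partner, C5 and N9 from the other. Here is the reaction as drawn: `FC(F)(F)[C:4]#[N+:6][O-:2].O=S(=O)(c1ccc(Cl)cc1)[C:5]#[N:9]>>O=S(=O)(c1ccc(Cl)cc1)[c:5]1[o:2][n:6][c:4](C(F)(F)F)[n:9]1`. The step drawn here, read from left to right, is a 1,3-dipolar cycloaddition of a nitrile oxide to a nitrile.

Take the left side slowly. In one molecule C4 carries the trifluoromethyl group and a triple bond to N6, and N6, with its positive formal charge, is bonded to O2, with its negative one. In the other molecule C5 carries the sulfonyl group with its chlorophenyl ring and a triple bond to N9. Now walk round the ring on the right: C5 is bonded to O2, O2 to N6, N6 to C4, C4 to N9, and N9 back to C5. Two new bonds form, C4-N9 and O2-C5, and both groups stay on the carbons that carried them. Keep both drawings in view as we walk along the path from the reactant end to the product end.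

A word on terms: unless something else is named, an energy here is an electronic energy at B3LYP-D3(BJ)/def2-SVP in the gas phase, and a barrier is counted from the complex of the two partners. Also, by bond order is meant the Wiberg bond order in the IAO basis.

Watch the pairs C4 and N9, and O2 and C5. At 3% of the stretch of the path in which the bonds change the electronic energy at B3LYP-D3(BJ)/def2-SVP in the gas phase is 9.7 kcal/mol above the complex of the two partners, with C4-N9 at 2.34 Å (bond order 0.08), O2-C5 at 2.55 Å (0.06).

Where on the path does the transition state lie? The transition state comes at 29% of the stretch of the path in which the bonds change. And how high is that point? The calculation gives a barrier of 14.8 kcal/mol in electronic energy above the complex of the two partners at B3LYP-D3(BJ)/def2-SVP in the gas phase. Beside it stands a barrier of 17.0 kcal/mol in electronic energy above the complex of the two partners at ωB97M-V/def2-TZVP//B3LYP-D3(BJ)/def2-SVP in the gas phase. How far have the bond changes come there? Judged by how far the bond changes have come at the transition state, 21% on average (under 40% early, over 60% late), the transition state is early; the per cent of the stretch says where it lies on the way, which is another measure.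

Do C4-N9 and O2-C5 change together, or one after the other? Along the path O2-C5 lags behind C4-N9. In the calculation, C4-N9 reaches half of its change at 46% of the stretch of the path in which the bonds change, and O2-C5 reaches half of its change at 66% of that stretch. Along the path the bonds change in one stage.

Now return to the pairs C4 and N9, and O2 and C5. At 99% of the stretch of the path in which the bonds change the electronic energy at B3LYP-D3(BJ)/def2-SVP in the gas phase is 42.5 kcal/mol below the complex of the two partners, with C4-N9 at 1.40 Å (bond order 1.19), O2-C5 at 1.42 Å (1.07). At 99% of that stretch the path is not yet at its end: the energy there lies 10.1 kcal/mol above the minimum at the product end of the path. The step has a reaction energy in electronic energy between the minima at the two ends of the path at B3LYP-D3(BJ)/def2-SVP in the gas phase that comes to -52.6 kcal/mol.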